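Bonds to make and break on this one, read off the labels in `C[C:7]#[N+:9][N-:5]/[C:8](C)=[N:1]/c1ccc(C(F)(F)F)cc1>>C[c:7]1[n:9][n:5][c:8](C)[n:1]1-c1ccc(C(F)(F)F)cc1`.

As drawn, from left to right, this step is a ring closure of an N-imidoyl nitrile imine to a 4H-1,2,4-triazole.

One bond forms: C7-N1, a new link between the nitrile carbon and the imine nitrogen. No bond is gone on the product side, as no pair of atoms bonded on the left stands apart on the right. The remaining changes are changes of multiplicity, read here from one alternating-bond drawing of the product ring. C7-N9, drawn triple in the reactant, drops to a double bond. N5-C8, drawn single in the reactant, rises to a double bond. C8-N1, drawn double in the reactant, drops to a single bond.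

The reactant is an open chain of five heavy atoms, running C7, N9, N5, C8, N1. Its formal charges sit side by side: plus on N9, minus on N5. The product is a neutral molecule with no formal charges, built around a five-membered ring of two carbons and three nitrogens, in which N9 and N5 are the adjacent ring nitrogens and N1 stands between C7 and C8.

At the reacting atoms, C7 and C8 each carry a methyl group. N1 carries a phenyl ring, and that ring has a trifluoromethyl group para to N1. N1 is the only ring nitrogen with a substituent.

The energies are electronic, in the gas phase; reaction energies are differences between the reactant and the product, each at its lowest located minimum; both levels are run on one set of geometries, from B3LYP-D3(BJ)/def2-SVP.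

This step's reaction energy reads -49.0 kcal/mol at B3LYP-D3(BJ)/def2-SVP and -47.8 kcal/mol at B3LYP-D3(BJ)/def2-TZVP: a shift of +1.2 kcal/mol.

Within the class, over 33 counted steps, the shift has its median at +1.2 kcal/mol; +1.0 kcal/mol to +2.2 kcal/mol holds eight of ten; this step, one of those counted, lies inside that span.

Given a further step of the class, add 1.2 kcal/mol to its reaction energy at B3LYP-D3(BJ)/def2-SVP to estimate the one at B3LYP-D3(BJ)/def2-TZVP, give or take 1.0 kcal/mol, as far as that span reaches from the median; that margin is on the change of level alone.

On this step -49.0 kcal/mol plus 1.2 kcal/mol gives -47.8 kcal/mol, which is the value computed at B3LYP-D3(BJ)/def2-TZVP to the tenth. B3LYP-D3(BJ)/def2-TZVP puts this step's reaction energy too high: on the same geometries ωB97M-V/def2-TZVP gives -56.2 kcal/mol.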